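Look at the groups on the reacting atoms in `Br[c:11]1[n:7][n:1][cH:10][n:6][n:3]1.C[C:9]#[CH:5]>>C[C:9]1=[CH:5][C@:11]2(Br)[N:7]=[N:1][C@H:10]1[N:6]=[N:3]2`. In the ring of `Br[c:11]1[n:7][n:1][cH:10][n:6][n:3]1`, a six-membered ring of four nitrogens and two carbons, C11 carries bromine and C10 carries hydrogen. Each of these carbons stands between two nitrogens: N3 and N7 flank C11, N1 and N6 flank C10. In the propyne `[CH:5]#[C:9]C`, C9 carries a methyl group and C5 carries hydrogen. As drawn, from left to right, this step is a Diels-Alder reaction of an azine with an alkyne. Which bonds form? Two, both between carbons: C11-C5 joins the bromine-bearing ring carbon to the hydrogen-bearing alkyne carbon, and C10-C9 joins the other ring carbon to the methyl-bearing alkyne carbon. And inside the ring? C11-N3, C11-N7, N1-C10 and N6-C10 each drop to a single bond, while N3-N6 and N7-N1 each rise to a double bond. New in `C[C:9]1=[CH:5][C@:11]2(Br)[N:7]=[N:1][C@H:10]1[N:6]=[N:3]2` is a bicyclic skeleton: C11, now bearing C5 beside its bromine, and C10, now bearing C9 beside its hydrogen, are the bridgeheads, spanned by two nitrogen-nitrogen double bonds and by C5-C9, a double bond where the alkyne has a triple bond. Counted from the separated molecules: electronic energies, gas phase, geometries from B3LYP-D3(BJ)/def2-SVP throughout. Between B3LYP-D3(BJ)/def2-SVP and B3LYP-D3(BJ)/def2-TZVP this step's barrier moves by +2.4 kcal/mol: from 13.5 kcal/mol to 15.9 kcal/mol. Computed alike, 182 steps of its class show a median move of +3.0 kcal/mol; eight of ten are found in the span from +2.5 kcal/mol to +4.0 kcal/mol: this step lies under the lower end of that span. On a next step computed alike the B3LYP-D3(BJ)/def2-SVP barrier and the class's median together estimate the barrier that B3LYP-D3(BJ)/def2-TZVP would give, allowance 1.0 kcal/mol: for eight of ten or more of the counted steps the allowance was enough. Left as it stands, this step's 13.5 kcal/mol at B3LYP-D3(BJ)/def2-SVP lies 2.4 kcal/mol from its barrier at B3LYP-D3(BJ)/def2-TZVP; the median puts the sum at 16.5 kcal/mol, a distance of 0.6 kcal/mol: within the allowance; the allowance is the longer of the span's two sides from the median, so a step beyond the end nearer the median can still lie within the allowance. This step is itself among the 182 steps counted.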